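Question: in `C[OH:8].[H]/N=[CH:9]\[C:2](=C)C>>[H]/N=[CH:9]\[O:8]C.C=[CH:2]C`, where H8-C2 and O8-C9 form while O8-H8 and C2-C9 break, how far and which way does the barrier move between two kinds of calculation on one set of geometries, and what allowance does a next step of its class need?

The steps classed with this one are steps that start from two molecules, taken from a public data set and computed anew; they share one pattern of bonds with it: a carbon-hydrogen bond forms, a carbon-oxygen bond forms, a carbon-carbon bond breaks and a hydrogen-oxygen bond breaks. Of a structure only the changing bonds, and which of them have an atom in common, decide on membership; 10 non-hydrogen atoms is the largest member's size.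

One reactant is methanol, `C[OH:8]`: O8 carries a methyl group and H8, the hydroxyl hydrogen. The other reactant, `[H]/N=[CH:9]\[C:2](=C)C`, is an imine whose nitrogen carries a hydrogen. Its C9 is the imine carbon, double-bonded to that nitrogen, and bears one hydrogen and C2. C2 is an alkene carbon: it has a double bond to a terminal methylene group and a single bond to a methyl group, and C2-C9 is the single bond that links the alkene carbon to the imine carbon. At the saddle point H8, O8, C9 and C2 form a ring of four atoms. The products are `[H]/N=[CH:9]\[O:8]C`, where C9 now bears the methoxy oxygen O8 in the place of C2, and propene, `C=[CH:2]C`, where C2 now bears the former H8 in the place of C9.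

Electronic energies in the gas phase, barriers from the separated molecules; both levels on geometries from B3LYP-D3(BJ)/def2-SVP. This step's barrier reads 71.9 kcal/mol at B3LYP-D3(BJ)/def2-SVP and 81.0 kcal/mol at ωB97M-V/def2-TZVP, a move by +9.1 kcal/mol. Its class, 69 steps computed alike, has a median of +8.8 kcal/mol for that change, with eight of ten from +6.8 kcal/mol to +10.3 kcal/mol: this step lies inside that span. What carries over to a next step computed alike is the barrier at B3LYP-D3(BJ)/def2-SVP plus the class's median, with an allowance of 2.0 kcal/mol, as an estimate of the barrier at ωB97M-V/def2-TZVP: in the class itself that held for eight of ten or more of the steps. Left as it stands, this step's 71.9 kcal/mol at B3LYP-D3(BJ)/def2-SVP lies 9.1 kcal/mol from its barrier at ωB97M-V/def2-TZVP; once the median is added the distance is 0.3 kcal/mol (the sum: 80.7 kcal/mol): within the allowance. This step is itself among the 69 steps counted.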